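On the left of `CC(C)O[CH2:6][C:8][Cl:2]>>CC(C)O/[CH:6]=[CH:8]/[Cl:2]`, C8 is bonded to Cl2 and C6 and to nothing else, while C6 carries two hydrogens, one of them H6, plus the oxygen of the isopropoxy group. On the right, C8 bears Cl2 and the former H6, C6 keeps the oxygen and one hydrogen, and a double bond joins the two carbons. The step drawn here, read from left to right, is a 1,2-shift of hydrogen in a singlet carbene. Reading the two drawings against each other gives the bookkeeping: H6-C8 forms, H6-C6 breaks, and C6-C8 rises to a double bond.

A chemist planning around this species wants to know what the hydrogen is doing at the top of the pass. How far has H6 moved from C6 toward C8 there? The optimised saddle point shows lengths of 1.49 Å for H6-C8 and 1.23 Å for H6-C6 at the transition state. For scale, the two ends of the path have an H6-C6 distance of 1.12 Å at the reactant end of the path and an H6-C8 distance of 1.09 Å at the product end of the path.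

Distances are one measure, and bond orders are another. Charges are IAO charges and bond orders are Wiberg bond orders in the IAO basis, at B3LYP-D3(BJ)/def2-SVP. How far has each bond come? H6-C8 has made 31% of its change in bond order at the transition state, and H6-C6 has made 34% of its change in bond order. Are the two bonds in step with each other? At the transition state, H6-C6 and H6-C8 are about equally far along. The carbon framework around the moving hydrogen has C6-C8 with a bond order of 1.28 at the transition state and C8-Cl2 with a bond order of 1.12. Where does that place the saddle point between the two ends, and does anything come to rest on the way? The saddle point is early, and along the path the bonds change in one stage.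

What is the motion across the top? The calculation finds a single imaginary frequency of 598i cm-1. H6-C8 makes up 82% of the stretching of the two forming and breaking bonds in the imaginary mode.

Which carbon takes up electrons as the hydrogen crosses? For the receiving carbon, the calculation has C8 with a charge of -0.15 e at the reactant end of the path and C8 with a charge of -0.29 e at the transition state. For the carbon giving up the hydrogen, the values are C6 with a charge of -0.06 e at the reactant end of the path and C6 with a charge of 0.03 e at the transition state.

Now the question that decides whether this species can be kept around: how high is the climb? What follows is electronic energy at B3LYP-D3(BJ)/def2-TZVP on geometries from B3LYP-D3(BJ)/def2-SVP in the gas phase wherever nothing else is named, with each barrier counted from the reactant at its lowest located minimum. In the calculation, the barrier in electronic energy above the reactant at its lowest located minimum in the gas phase, always with the saddle point and the minima on both sides as optimised at B3LYP-D3(BJ)/def2-SVP, comes to 5.7 kcal/mol at B3LYP-D3(BJ)/def2-SVP, 6.1 kcal/mol at B3LYP-D3(BJ)/6-31G(d), 4.7 kcal/mol at M06-2X/6-311+G(d,p), 5.0 kcal/mol at ωB97X-D/def2-TZVP and 5.7 kcal/mol at B3LYP-D3(BJ)/def2-TZVP. Does a polar solvent change the picture? Going from the gas phase to the SMD (solvation model based on density) continuum model of acetonitrile at B3LYP-D3(BJ)/def2-SVP, in electronic energy, moves the barrier, counted from the reactant at its lowest located minimum, by 0.4 kcal/mol, which counts as about the same.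

Where does the step end? The calculation closes it with a reaction energy in electronic energy between the separate, relaxed molecules of the two sides at B3LYP-D3(BJ)/def2-TZVP//B3LYP-D3(BJ)/def2-SVP in the gas phase that comes to -61.7 kcal/mol.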